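In `N[NH:1][C:5](=[CH2:2])[CH2:9]O>>N[NH2+:1][C:5](=[CH2:2])[CH-:9]O`, the bond to make is N1-H9 and the bond to break is C9-H9. The class of this step gathers steps that start from one molecule, drawn from two public data sets and recomputed alike, in each of which, as here, a hydrogen-nitrogen bond forms and a carbon-hydrogen bond breaks. Of a structure only the changing bonds, and which of them have an atom in common, decide on membership; 9 non-hydrogen atoms is the largest member's size. The starting molecule `[CH2:2]=[C:5]([CH2:9]O)[NH:1]N` is a hydrazine with an alcohol on its carbon side. N1 carries one hydrogen, a terminal amino group and the carbon C5. C5 is an alkene carbon: it has a double bond to the methylene end C2, and its third neighbour is C9. C9 bears the hydroxyl group and two hydrogens, one of them H9. The hydrogen H9 starts on C9 and ends on N1, all within the one molecule, with no partner to carry it across. C5 stands between the two reacting atoms, and H9 passes from one neighbour of C5 to another. The product `[CH2:2]=[C:5]([CH-:9]O)[NH2+:1]N` has N1-H9 as its new bond. N1 now bears two hydrogens, the amino group and C5, with a formal positive charge. C9 now bears one hydrogen, the hydroxyl group and C5, with a formal negative charge. The two formal charges stand on neighbours of C5. Barriers from the minimum at the reactant end of the path, in electronic energy, in the gas phase, on geometries optimised at B3LYP-D3(BJ)/def2-SVP. This step's barrier is 72.2 kcal/mol at M06-2X/def2-TZVP and 71.7 kcal/mol at ωB97M-V/def2-TZVP: it moves by -0.5 kcal/mol. The 223 steps of its class computed alike show -1.2 kcal/mol in the median for that change, eight of ten between -2.5 kcal/mol and 0.0 kcal/mol: this step lies inside that span. A median move of -1.2 kcal/mol is less than the scatter around it: the allowance counts for more than the median; the barrier at ωB97M-V/def2-TZVP of a next step computed alike is estimated by its barrier at M06-2X/def2-TZVP with the class's median added, give or take 1.3 kcal/mol: the sum lay that near in eight of ten or more of the steps counted. Left as it stands, this step's 72.2 kcal/mol at M06-2X/def2-TZVP lies 0.5 kcal/mol from its barrier at ωB97M-V/def2-TZVP; adding the median gives 71.0 kcal/mol and leaves 0.7 kcal/mol: within the allowance; for this one step adding the median widens the miss. The 223 steps counted include this step.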